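Look at `C[C:7](=[O:2])[CH:10]=[C:8]=[O:4].C[C:9](c1ccc([N+](=O)[O-])cc1)=[O:3]>>C[C:7]1=[CH:10][C:8](=[O:4])[O:3][C@:9](C)(c2ccc([N+](=O)[O-])cc2)[O:2]1` as the forecaster did, and the first thought should be that two very unlike bonds have to close one ring. The step drawn here, read from left to right, is a [4+2] cycloaddition of an alpha-oxoketene with a carbonyl compound to a 1,3-dioxin-4-one. Partner A is `C[C:7](=[O:2])[CH:10]=[C:8]=[O:4]`, which bears O2, O4, C7, C8 and C10, and partner B is `C[C:9](=[O:3])c1ccc([N+](=O)[O-])cc1`, which bears O3 and C9.

Read the drawing with me. In partner A, C7 carries O2 and a methyl group, C10 links C7 to C8, and C8 is double-bonded to both C10 and O4. In partner B, C9 carries O3, a methyl group and an aryl ring with a nitro group on it. Two bonds form, O2-C9 and C8-O3. The product is drawn with a six-membered ring. C7-C10 rises to a double bond. O2-C7, C10-C8 and C9-O3 each drop to a single bond.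

What would the forecaster make of C8? It reasoned that a carbon between two cumulated double bonds would be a strongly electron-poor centre. The forecaster expected the lone pair on O3 to reach that carbon almost as in a nucleophilic addition. The forecaster reasoned that C8-O3 would therefore form early and stand well advanced at the transition state.

And O2-C9? The forecaster pictured a much weaker pi-type interaction between O2 and C9. It thought that the methyl group and the aryl ring on C9 would get in the way. That bond should lag and still be long at the transition state. The forecaster judged that the nitro group would make C9 more receptive to O2 and O3 a poorer donor toward C8, and that the two effects would roughly cancel.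

How high would the climb be? The forecaster reasoned that a ketone would be a less willing partner than an aldehyde, and that the quaternary centre forming at C9 would add a further cost. Where on the path would the transition state lie? The forecaster concluded that one bond nearly made and one barely started would give intermediate progress overall, and that the transition state would be central.

Now leave the forecast and go to the calculation, one distance at a time. Start with C8-O3. Your yardstick is the finished ring, which has a C8-O3 distance of 1.39 Å at the product end of the path. Next comes a C8-O3 distance of 1.98 Å at the transition state. The forecast of 1.78 Å for C8-O3 came out 0.20 Å too short.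

Now do the same for O2-C9. The finished ring has an O2-C9 distance of 1.44 Å at the product end of the path, and the computed transition state has an O2-C9 distance of 2.21 Å at the transition state. On this distance, the forecast of 2.40 Å for O2-C9 came out 0.19 Å too long.

Distances are one ruler and bond orders are a second, and the charges are IAO charges and the bond orders are of Wiberg's kind, in the IAO basis, at B3LYP-D3(BJ)/def2-SVP. The calculation puts the new bonds at O2-C9 with a bond order of 0.15 at the transition state and C8-O3 with a bond order of 0.28. Inside partner A you read C7-C10 with a bond order of 1.20, C10-C8 with a bond order of 1.45 and O2-C7 with a bond order of 1.63. Inside partner B you read C9-O3 with a bond order of 1.61. Now the progress of the two new bonds: O2-C9 has covered 17% of the way to its product bond order, and C8-O3 has covered 29% of the way to its product bond order. On average the two forming bonds stand at 23% of their change in bond order. The blind forecast that the transition state would be central does not hold: the saddle point is early.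

Which way does charge move between the partners? Partner B has given up 0.09 e of charge at the transition state, and partner A has taken up 0.09 e of charge at the transition state.

Energies come next, and one convention covers them: unless something else is named, an energy here is an electronic energy at ωB97M-V/def2-TZVP on geometries from B3LYP-D3(BJ)/def2-SVP in the gas phase, and a barrier is counted from the complex of the two partners. Which frontier orbitals face each other across the smaller gap? The gap from the HOMO of partner A to the LUMO of partner B at B3LYP-D3(BJ)/def2-SVP, 4.0 eV, is smaller than the gap from the HOMO of partner B to the LUMO of partner A at B3LYP-D3(BJ)/def2-SVP, 5.8 eV. What does each partner pay to take up its shape? The electronic distortion energy of partner B at B3LYP-D3(BJ)/def2-SVP in the gas phase, 4.8 kcal/mol, is smaller than that of partner A, 14.5 kcal/mol. Against that bill stands an electronic interaction energy of -21.6 kcal/mol between the two distorted partners at the transition state at B3LYP-D3(BJ)/def2-SVP in the gas phase.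

And the step as a whole? Here you have a reaction energy in electronic energy between the minima at the two ends of the path at ωB97M-V/def2-TZVP//B3LYP-D3(BJ)/def2-SVP in the gas phase that comes to -21.3 kcal/mol.

How high is the climb itself, then? On the geometries optimised at B3LYP-D3(BJ)/def2-SVP, the saddle point's and those of the minima on both sides, the barrier in electronic energy above the complex of the two partners in the gas phase comes to 8.5 kcal/mol at B3LYP-D3(BJ)/def2-SVP, 8.4 kcal/mol at B3LYP-D3(BJ)/6-31G(d), 11.5 kcal/mol at M06-2X/6-31G(d), 13.6 kcal/mol at ωB97X-D/6-311+G(d,p) and 11.4 kcal/mol at ωB97M-V/def2-TZVP. The blind forecast of 17.0 kcal/mol for the barrier in electronic energy above the complex of the two partners at ωB97M-V/def2-TZVP//B3LYP-D3(BJ)/def2-SVP in the gas phase came out 5.6 kcal/mol too high.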